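What can be read off the drawings before any energy is asked for? In `COc1ccc([C:4]#[N+:3][CH2-:2])cc1` the carbon C4 carries the para-methoxyphenyl ring, N3 bears the formal positive charge, and the methylene end C2 bears the formal negative one. In `CS[C:8]#[CH:6]` the methylthio group sits on C8, while C6 carries only a hydrogen. The product `COc1ccc([C:4]2=[N:3][CH2:2][CH:6]=[C:8]2SC)cc1` has a five-membered ring. The new bonds are C4-C8 and C2-C6.

How high would the climb be, judged from the drawings alone? The forecaster reasoned that the ylide carbon is strongly nucleophilic and that the bent dipole reaches the transition geometry cheaply. It reasoned that the methoxy group makes the dipole still more nucleophilic. The forecaster thought that the methylthio group polarizes the triple bond and that sulfur helps to carry developing charge, so a low barrier was expected. For the reaction energy the forecaster argued that two pi bonds are traded for two carbon-carbon sigma bonds, that the charge separation of the ylide is quenched, and that a strongly negative value should follow.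

Before a number can be quoted, its convention has to be known: unless something else is named, an energy here is an electronic energy at ωB97M-V/def2-TZVP on geometries from B3LYP-D3(BJ)/def2-SVP in the gas phase, and a barrier is counted from the separated molecules. With that fixed, the saddle point stands at a barrier of 4.8 kcal/mol in electronic energy above the separated molecules at ωB97M-V/def2-TZVP//B3LYP-D3(BJ)/def2-SVP in the gas phase. On the height of the climb: the blind forecast of 9.0 kcal/mol for the barrier in electronic energy above the separated molecules at ωB97M-V/def2-TZVP//B3LYP-D3(BJ)/def2-SVP in the gas phase was 4.2 kcal/mol too high. The two sides of the reaction are separated by a reaction energy of -95.7 kcal/mol in electronic energy between the separate, relaxed molecules of the two sides at ωB97M-V/def2-TZVP//B3LYP-D3(BJ)/def2-SVP in the gas phase. The blind forecast of -58.0 kcal/mol for the reaction energy in electronic energy between the separate, relaxed molecules of the two sides at ωB97M-V/def2-TZVP//B3LYP-D3(BJ)/def2-SVP in the gas phase was 37.7 kcal/mol too high.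

From where else can the count begin? The two partners form a complex, and from it the calculation finds a barrier of 7.4 kcal/mol in electronic energy above the complex of the two partners at ωB97M-V/def2-TZVP//B3LYP-D3(BJ)/def2-SVP in the gas phase. How far apart do the two zeros lie at the geometry's own level? There, counted from the complex of the two partners the barrier in electronic energy at B3LYP-D3(BJ)/def2-SVP in the gas phase is 4.5 kcal/mol higher than counted from the separated molecules. Keep basis-set superposition in mind: with a double-zeta basis, partners that sit close use each other's basis functions, so the complex and the saddle point both come out a few kcal/mol too low relative to the separated molecules.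

What do other levels make of the same geometries? Side by side, on the geometries optimised at B3LYP-D3(BJ)/def2-SVP, the saddle point's and those of the minima on both sides, the barrier in electronic energy above the separated molecules in the gas phase comes to 1.5 kcal/mol at B3LYP-D3(BJ)/def2-SVP, 0.4 kcal/mol at PBE0-D3(BJ)/def2-SVP, 1.8 kcal/mol at PBE0-D3(BJ)/def2-TZVP, 5.8 kcal/mol at ωB97X-D/6-311+G(d,p) and 4.8 kcal/mol at ωB97M-V/def2-TZVP. Against the geometry's own level, in electronic energy in the gas phase, the change from B3LYP-D3(BJ)/def2-SVP to PBE0-D3(BJ)/def2-SVP//B3LYP-D3(BJ)/def2-SVP lowers the barrier, counted from the separated molecules, by 1.1 kcal/mol. With the other basis, in electronic energy in the gas phase, the change from B3LYP-D3(BJ)/def2-SVP to PBE0-D3(BJ)/def2-TZVP//B3LYP-D3(BJ)/def2-SVP moves the barrier, counted from the separated molecules, by 0.3 kcal/mol, which counts as about the same. For the remaining shift, in electronic energy in the gas phase, the change from B3LYP-D3(BJ)/def2-SVP to ωB97X-D/6-311+G(d,p)//B3LYP-D3(BJ)/def2-SVP raises the barrier, counted from the separated molecules, by 4.4 kcal/mol.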